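Notes to self, starting with the groups at the reacting atoms as drawn in `CO[CH:7]=[CH2:4].C[CH:3](C)[C:8](=O)O>>CO[CH:7]([CH2:4][C:8](=O)O)[CH:3](C)C`. The left-hand molecule is methyl vinyl ether. C7 carries the methoxy group and one hydrogen and is double-bonded to C4, a terminal methylene carbon with two hydrogens. The right-hand molecule is isobutyric acid. C3 carries two methyl groups and one hydrogen, and its remaining bond goes to C8, the carbon of the carboxylic acid group, which carries the carbonyl oxygen and the hydroxyl group. A class means here the same pattern of bonds that form, break or change their order, between the same elements; its members are steps of two public data sets, computed anew.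

Now the bonds. C3-C8, the carbon-carbon single bond of the acid, breaks. Its two carbons attach to the two carbons of the double bond of the ether, and the direction is fixed by the drawing: C3-C7 forms, and C8-C4 forms. C7-C4 drops to a single bond. At the saddle point, C3, C7, C4 and C8 form a ring of four atoms. Every hydrogen stays on the carbon that carries it in the reactants. The methoxy group stays on C7, the two methyl groups stay on C3, and the carboxylic acid group stays whole on C8.

The product is `CO[CH:7]([CH2:4][C:8](=O)O)[CH:3](C)C`, a saturated carboxylic acid. C7 now bears the methoxy group, one hydrogen, C4 and an isopropyl group attached through C3, and C4 is a methylene carbon between C7 and the carboxylic acid carbon C8.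

Electronic energies in the gas phase, barriers from the separated molecules; both levels on geometries from B3LYP-D3(BJ)/def2-SVP. At M06-2X/def2-TZVP this step's barrier is 78.5 kcal/mol, at ωB97M-V/def2-TZVP 77.8 kcal/mol: a move by -0.7 kcal/mol. Over 189 steps of the class, computed alike, that change has a median of +0.1 kcal/mol; its middle eight tenths run from -1.0 kcal/mol to +1.5 kcal/mol: this step lies inside that span. The class's median move, +0.1 kcal/mol, is small: what counts on a next step of this class computed alike is the allowance: the barrier at M06-2X/def2-TZVP with the median added came within 1.4 kcal/mol of the barrier at ωB97M-V/def2-TZVP in eight of ten or more of these steps. This step's own sum, 78.6 kcal/mol, misses its barrier at ωB97M-V/def2-TZVP by 0.8 kcal/mol: within the allowance; without the median added the miss is 0.7 kcal/mol; this step is itself among the 189 steps counted.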